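`C[CH:7]=[C:3](O)O.[H]/N=[C:8](/C)[NH2:6]`

Two hydroxyl groups sit on C3, a methyl group and a hydrogen sit on C7, and these two atoms are joined by a double bond, while C8 carries a methyl group, an imine nitrogen and the amino nitrogen N6: `C[CH:7]=[C:3](O)O.[H]/N=[C:8](/C)[NH2:6]>>[H]/N=[C:8](/C)[CH:7](C)[C:3](O)(O)[NH2:6]`. In this step a carbon-carbon bond forms, a carbon-nitrogen bond forms, a carbon-nitrogen bond breaks and a carbon-carbon double bond becomes a single bond; the steps of its class, steps that start from two molecules, taken from a public data set and computed anew, all share this pattern of bonds between the same elements. For the class it counts which bonds change and which of them share an atom, nothing else in the molecules; no member has more than 10 non-hydrogen atoms.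

What are the two molecules? One is an alkene with both hydroxyl groups on the same carbon, C3, and its other alkene carbon, C7, is the one with the methyl group. The other is an amidine, with C8 as the carbon between its two nitrogens.

Which bonds change between these atoms? C8-C7 forms, joining the amidine carbon to the methyl-bearing alkene carbon. N6-C3 forms, joining the amino nitrogen to the carbon with the hydroxyl groups. C8-N6 breaks, and C3-C7 drops to a single bond.

What do the reacting atoms make at the saddle point? They form a ring of four atoms: C3, C7, C8 and N6.

What is new in the product, `[H]/N=[C:8](/C)[CH:7](C)[C:3]([NH2:6])(O)O`? C3 now bears two hydroxyl groups, N6 and C7, all by single bonds. C7 now bears C3, C8, a methyl group and a hydrogen. C8 now bears C7 where N6 stood.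

One level throughout, B3LYP-D3(BJ)/def2-SVP, gas phase, geometries and harmonic frequencies included; in this class two molecules meet at the saddle point; each barrier is taken from the separated molecules. No vibration is ever at rest; what all of them keep at absolute zero is the zero-point energy, and its change enters the barrier. The electronic barrier of this step, 49.6 kcal/mol, becomes 50.7 kcal/mol with zero-point energy: the correction amounts to +1.1 kcal/mol. Four in five of 210 counted steps of the class show a correction from +0.3 kcal/mol to +1.9 kcal/mol, median +1.1 kcal/mol; this step's correction lies inside that range. With 1.1 kcal/mol added, the electronic barrier met the barrier with zero-point energy within 0.8 kcal/mol in at least four of five counted steps; the same serves for a further step of the class. Here: 50.7 kcal/mol by the sum, 50.7 kcal/mol by the calculation: 0.0 kcal/mol apart, inside the margin.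

How often such an estimate holds was counted on some computed cases of the class; for further cases it may hold less often.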